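I start with what is drawn. The diene is `CS(=O)(=O)[C:2]([CH:1]=[CH2:6])=[CH2:9]`. Its methylsulfonyl group sits on C2, an inner carbon, and the two methylene ends are C6 and C9. The other molecule is `O=C[C:5](Cl)=[CH2:7]`. Its C5 carries both the chlorine and the aldehyde group, and C7 is a plain methylene end.

Now the bonds. C6-C7 forms. C9-C5 forms. That closes a six-membered ring in `CS(=O)(=O)[C:2]1=[CH:1][CH2:6][CH2:7][C@:5](Cl)(C=O)[CH2:9]1`. C6-C1 drops to a single bond, C2-C9 drops to a single bond, and C7-C5 drops to a single bond. C1-C2 rises to a double bond, still bearing the sulfonyl group. C5 ends up with four carbon or chlorine neighbours. The path I look at is the exo one, with the aldehyde's carbonyl group s-cis to the reacting C7-C5 double bond.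

What would one expect before any number? The forecaster reasoned that both molecules are short of electrons, so that the orbital gap should be wider than for a simple diene. It thought that this should push the barrier up somewhat. The forecaster argued that the aldehyde group and the chlorine should steady an uneven transition state. It also expected this exo, s-cis path to lie a bit above the best alternative. For the reaction energy, the forecaster reasoned that two pi bonds should turn into two sigma bonds with a strong release of energy, and it expected the new quaternary carbon to take a little of that back.

Now I need an energy, and a convention: energies are given in electronic energy at ωB97M-V/def2-TZVP//B3LYP-D3(BJ)/def2-SVP in the gas phase, unless something else is named, and a barrier is counted from the separated molecules. For the climb to the saddle point I get a 14.5 kcal/mol barrier in electronic energy above the separated molecules at ωB97M-V/def2-TZVP//B3LYP-D3(BJ)/def2-SVP in the gas phase. On the height, the blind forecast of 22.5 kcal/mol for the barrier in electronic energy above the separated molecules at ωB97M-V/def2-TZVP//B3LYP-D3(BJ)/def2-SVP in the gas phase came out 8.0 kcal/mol too high. Across the whole step the calculation finds a reaction energy of -52.9 kcal/mol in electronic energy between the separate, relaxed molecules of the two sides at ωB97M-V/def2-TZVP//B3LYP-D3(BJ)/def2-SVP in the gas phase. The blind forecast of -38.0 kcal/mol for the reaction energy in electronic energy between the separate, relaxed molecules of the two sides at ωB97M-V/def2-TZVP//B3LYP-D3(BJ)/def2-SVP in the gas phase came out 14.9 kcal/mol too high.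

Next question: from where do I count? The two molecules can form a complex, and from that zero the same saddle point shows an 18.9 kcal/mol barrier in electronic energy above the complex of the two partners at ωB97M-V/def2-TZVP//B3LYP-D3(BJ)/def2-SVP in the gas phase. At the level of the geometry, counted from the complex of the two partners the barrier in electronic energy at B3LYP-D3(BJ)/def2-SVP in the gas phase is 7.0 kcal/mol higher than counted from the separated molecules. The depth of the complex is no sharp number here: in a double-zeta basis close partners borrow each other's basis functions, and that lowers both the complex and the transition state by a few kcal/mol against the separated molecules.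

Then the level of theory, geometries untouched. Side by side: on the geometries optimised at B3LYP-D3(BJ)/def2-SVP, the saddle point's and those of the minima on both sides, the barrier in electronic energy above the separated molecules in the gas phase comes to 7.0 kcal/mol at B3LYP-D3(BJ)/def2-SVP, 7.7 kcal/mol at B3LYP-D3(BJ)/6-31G(d), 10.6 kcal/mol at B3LYP-D3(BJ)/def2-TZVP, 12.9 kcal/mol at ωB97X-D/def2-SVP and 14.5 kcal/mol at ωB97M-V/def2-TZVP. Keeping the functional, in electronic energy in the gas phase, the change from B3LYP-D3(BJ)/def2-SVP to B3LYP-D3(BJ)/def2-TZVP//B3LYP-D3(BJ)/def2-SVP raises the barrier, counted from the separated molecules, by 3.5 kcal/mol. Keeping the basis, in electronic energy in the gas phase, the change from B3LYP-D3(BJ)/def2-SVP to ωB97X-D/def2-SVP//B3LYP-D3(BJ)/def2-SVP raises the barrier, counted from the separated molecules, by 5.8 kcal/mol.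

The medium comes at the end. For acetonitrile, going from the gas phase to the SMD (solvation model based on density) continuum model of acetonitrile at B3LYP-D3(BJ)/def2-SVP, in electronic energy, lowers the barrier, counted from the separated molecules, by 1.9 kcal/mol. For toluene, going from the gas phase to the SMD (solvation model based on density) continuum model of toluene at B3LYP-D3(BJ)/def2-SVP, in electronic energy, moves the barrier, counted from the separated molecules, by 0.8 kcal/mol, which counts as about the same.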